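Start with what the forecaster could see: the structures, the bonds that change and what was asked. What it could not see was any number from the calculation. Here is the reaction as drawn: `COc1cccc([C:5]#[N+:1][O-:6])c1.C[C:9]#[CH:2]>>COc1cccc(-[c:5]2[n:1][o:6][c:9](C)[cH:2]2)c1`. As drawn, from left to right, this step is a 1,3-dipolar cycloaddition of a nitrile oxide to an alkyne. Partner A is `COc1cccc([C:5]#[N+:1][O-:6])c1`, which bears N1, C5 and O6, and partner B is `[CH:2]#[C:9]C`, which bears C2 and C9.

Read the drawing with me. In partner A, C5 is triply bonded to N1 and carries a benzene ring with a methoxy group in the meta position. N1 bears the positive formal charge, and O6 bears the negative one. In partner B, C2 is the terminal carbon with its hydrogen, and C9 carries the methyl group. Two bonds form, C5-C2 and O6-C9, and the drawn product ring has five atoms: C5, N1, O6, C9 and C2.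

What would you make of that with no computer at hand? The forecaster reasoned that the new bond to C2 should form ahead of the carbon-oxygen bond. It reasoned that C5-C2 should be the shorter forming bond at the transition state and that O6-C9 should stay clearly longer. And the height of the climb? The forecaster judged nitrile oxides to be reactive dipoles and alkynes to be decent partners, but it thought the strong triple bond would resist. The forecaster reasoned that the methyl group on C9 would act as a weak donor. It also reasoned that the meta methoxyphenyl group on C5 would stabilise the dipole and raise the barrier. The forecaster inferred a single figure for the barrier from these points. What about the look of the transition state? The forecaster expected it to be early: the forming bonds should be long, the reactants should be only modestly distorted, and a strongly exothermic reaction should push the saddle point toward the reactant side.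

Now open the calculation, and begin with the geometry. The optimised saddle point has C5-C2 at 2.21 Å at the transition state. The forecast of 2.18 Å for C5-C2 turned out 0.03 Å too short, which counts as a hit. Look across to the carbon-oxygen bond, and you find O6-C9 at 2.41 Å. The forecast of 2.42 Å for O6-C9 turned out 0.01 Å too long, which counts as a hit. How do those lengths compare with the finished ring? Here you have C5-C2 at 1.43 Å at the product end of the path and O6-C9 at 1.35 Å.

Lengths are one measure, and bond orders are another. For those, the bond orders are of Wiberg's kind, in the IAO basis and the charges are IAO charges, at B3LYP-D3(BJ)/def2-SVP. The saddle point has C5-C2 with a bond order of 0.27 at the transition state and O6-C9 with a bond order of 0.17. Inside the partners, you can read N1-O6 with a bond order of 1.42, C5-N1 with a bond order of 2.08 and C2-C9 with a bond order of 2.61. How far have the forming bonds come? C5-C2 has covered 22% of the way to its product bond order, and O6-C9 has covered 15% of the way to its product bond order. The two forming bonds have made 19% of their change in bond order on average. Where does that put the transition state on the path? The blind forecast that the transition state would be early holds: the transition state is early.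

Energies come next, and unless something else is named, an energy here is an electronic energy at B3LYP-D3(BJ)/def2-TZVP on geometries from B3LYP-D3(BJ)/def2-SVP in the gas phase and a barrier is counted from the separated molecules. What does the calculation charge for bending the two partners into their saddle-point shapes? The electronic distortion energy of partner A at B3LYP-D3(BJ)/def2-SVP in the gas phase, 17.0 kcal/mol, is larger than that of partner B, 5.4 kcal/mol. Set the interaction beside those costs: the 17.0 kcal/mol of electronic energy to distort partner A, the 5.4 kcal/mol of electronic energy to distort partner B and the electronic interaction energy of -11.8 kcal/mol between them add up to the barrier of 10.6 kcal/mol in electronic energy above the separated molecules at B3LYP-D3(BJ)/def2-SVP in the gas phase. Turn to the frontier orbitals of the partners, and the gap from the HOMO of partner B to the LUMO of partner A at B3LYP-D3(BJ)/def2-SVP, 5.8 eV, is smaller than the gap from the HOMO of partner A to the LUMO of partner B at B3LYP-D3(BJ)/def2-SVP, 7.6 eV. Across the whole step, the calculation gives a reaction energy of -76.1 kcal/mol at B3LYP-D3(BJ)/def2-TZVP//B3LYP-D3(BJ)/def2-SVP in the gas phase, in electronic energy, between the separate, relaxed molecules of the two sides.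

Now for the height of the barrier itself. In the calculation, with the saddle point and the minima on both sides kept as optimised at B3LYP-D3(BJ)/def2-SVP, the barrier in electronic energy above the separated molecules in the gas phase comes to 10.6 kcal/mol at B3LYP-D3(BJ)/def2-SVP, 14.0 kcal/mol at B3LYP/6-31G(d), 17.7 kcal/mol at M06-2X/def2-TZVP, 14.8 kcal/mol at ωB97M-V/def2-TZVP and 12.9 kcal/mol at B3LYP-D3(BJ)/def2-TZVP. The blind forecast of 14.5 kcal/mol for the barrier in electronic energy above the separated molecules at B3LYP-D3(BJ)/def2-TZVP//B3LYP-D3(BJ)/def2-SVP in the gas phase turned out 1.6 kcal/mol too high, which counts as a hit. This step's reaction energy is better taken from ωB97M-V/def2-TZVP, which on the same geometries gives -85.5 kcal/mol.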